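How high is the barrier for this step, and how far does that number differ from one level of theory to the next?

Let's start with the drawn structures. In `[CH2:1]=[O:5]`, C1 carries two hydrogens and a double bond to O5. In `[CH3:8][NH:4][C-:7]=[NH2+]`, N4 carries three partners: the methyl carbon C8, the hydrogen H4 and C7. C7 bears the formal negative charge and is joined to a second nitrogen, which bears the formal positive charge. Now look at the whole step: `[O:5]=[CH2:1].[NH2+]=[C-:7][NH:4][CH3:8]>>[OH:5][CH2:1][CH3:8].N[C:7]#[N:4]`. The methyl group leaves N4 for C1, and H4 leaves N4 for O5, all in the same step. So two bonds form, O5-H4 and C1-C8, and two break, H4-N4 and C8-N4. C1-O5 drops to a single bond. C7-N4, a single bond in `CN[C-]=[NH2+]`, is a triple bond in `N#CN`, and the double bond from C7 to the second nitrogen drops to a single bond. At the saddle point, five of the six named atoms form a ring, and a bond that changes lies outside it.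

The saddle point and the minima on both sides were optimised at B3LYP-D3(BJ)/def2-SVP, and every other level here is a single point on those geometries. How high is the saddle point at each level? And how far apart do the levels lie?

For what comes next, the level is B3LYP-D3(BJ)/def2-SVP in the gas phase and the energies are given in electronic energy, unless something else is named; a barrier is counted from the separated molecules. On the optimised structures, the calculation finds a barrier of 53.7 kcal/mol in electronic energy above the separated molecules at B3LYP-D3(BJ)/def2-SVP in the gas phase. The first single point gives a barrier of 57.5 kcal/mol in electronic energy above the separated molecules at B3LYP/def2-SVP//B3LYP-D3(BJ)/def2-SVP in the gas phase. The second brings a barrier of 63.6 kcal/mol in electronic energy above the separated molecules at M06-2X/def2-TZVP//B3LYP-D3(BJ)/def2-SVP in the gas phase. The third comes out with a barrier of 66.3 kcal/mol in electronic energy above the separated molecules at ωB97M-V/def2-TZVP//B3LYP-D3(BJ)/def2-SVP in the gas phase.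

Now the overall change from the starting molecules to `CCO` and `N#CN`. The level of the geometries yields a reaction energy in electronic energy between the separate, relaxed molecules of the two sides at B3LYP-D3(BJ)/def2-SVP in the gas phase that comes to -26.7 kcal/mol. Next comes a reaction energy in electronic energy between the separate, relaxed molecules of the two sides at B3LYP/def2-SVP//B3LYP-D3(BJ)/def2-SVP in the gas phase that comes to -27.0 kcal/mol. The third entry is a reaction energy in electronic energy between the separate, relaxed molecules of the two sides at M06-2X/def2-TZVP//B3LYP-D3(BJ)/def2-SVP in the gas phase that comes to -32.6 kcal/mol. The fourth is a reaction energy in electronic energy between the separate, relaxed molecules of the two sides at ωB97M-V/def2-TZVP//B3LYP-D3(BJ)/def2-SVP in the gas phase that comes to -30.1 kcal/mol.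

Back to the saddle point, and to the differences in its barrier. Let's begin with the dispersion term: at B3LYP-D3(BJ)/def2-SVP, in electronic energy, the D3(BJ) dispersion term lowers the barrier, counted from the separated molecules, by 3.8 kcal/mol. Then take the level of the geometries as the reference for the two remaining levels. For the first of them, set against B3LYP-D3(BJ)/def2-SVP, M06-2X/def2-TZVP//B3LYP-D3(BJ)/def2-SVP raises the barrier, counted from the separated molecules, by 9.9 kcal/mol, both in electronic energy in the gas phase. For the second, set against B3LYP-D3(BJ)/def2-SVP, ωB97M-V/def2-TZVP//B3LYP-D3(BJ)/def2-SVP raises the barrier, counted from the separated molecules, by 12.6 kcal/mol, both in electronic energy in the gas phase.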